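`CC(C)C[C@@:2]1(C)[CH:4]=[CH:6][CH2:8][S:5]1(=O)=O>>CC(C)C/[C:2](C)=[CH:4]/[CH:6]=[CH2:8].O=[S:5]=O`

`C[C@@:2]1(c2ccc(Cl)cc2)[CH:4]=[CH:6][CH2:8][S:5]1(=O)=O>>C/[C:2](c1ccc(Cl)cc1)=[CH:4]\[CH:6]=[CH2:8].O=[S:5]=O`

Taken from left to right as drawn, the one reaction is a cheletropic loss of sulfur dioxide from a 3-sulfolene to a diene and so is the other.

In both the isobutyl member and the 4-chlorophenyl member, the left-hand side is one molecule: a five-membered ring of S5, C2, C4, C6 and C8, with two oxygen atoms on S5 and a methyl group on C2. In both, the right-hand side is two molecules: sulfur dioxide, which holds S5 and its two oxygen atoms, and a diene built on the chain of C2, C4, C6 and C8. The bond changes are the same in the two reactions. C2-S5 and C8-S5 are gone on the right-hand side, and the ring with them. C2-C4 and C6-C8, single on the left-hand side, are double bonds on the right-hand side, and C4-C6, double on the left-hand side, is single on the right-hand side.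

One group differs between the two members, and it stands on C2 on each side. In the isobutyl member, C2 bears the isobutyl group through that group's methylene carbon. In the 4-chlorophenyl member, C2 bears the 4-chlorophenyl group through a carbon of the benzene ring, and the chlorine stands on the ring carbon opposite. C2 is itself an atom whose bonds change: on the left-hand side it is bonded to S5, and on the right-hand side it is the end of the diene at C2-C4. Every other atom of the group lies further off, and none of the group's own bonds changes.

Only the medium changes; the reaction energies stay electronic and at B3LYP-D3(BJ)/def2-SVP; two reaction energies within 1.0 kcal/mol of each other are too close to call; otherwise the more negative one is named as the lower; both reaction energies are defined alike: the difference between the separate, relaxed molecules of the two sides, with the left-hand side subtracted; structures are not part of the comparison: reactants and products are the gas-phase ones in both media.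

For the reaction energy in the gas phase the calculation returns 9.6 kcal/mol for the isobutyl member and 6.1 kcal/mol for the 4-chlorophenyl member; the two differ by 3.5 kcal/mol, with the 4-chlorophenyl member the lower.

In a conductor-like polarizable continuum model of toluene, 10.9 kcal/mol is computed as the reaction energy of the isobutyl member, 7.5 kcal/mol as that of the 4-chlorophenyl member, so that the 4-chlorophenyl member lies 3.4 kcal/mol lower.

Run the 4-chlorophenyl member's reaction forwards and the isobutyl member's backwards, on paper: the energy of that exchange is the 4-chlorophenyl member's reaction energy less the isobutyl member's.

From the gas phase to the conductor-like model of toluene, +1.3 kcal/mol is the shift of the isobutyl member's reaction energy and +1.4 kcal/mol that of the 4-chlorophenyl member's; with its sign, the difference is -3.5 kcal/mol before and -3.4 kcal/mol after the change, 0.1 kcal/mol apart.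

For 365 pairs from 285 reactions of the class, one reaction energy shifts by 1.7 kcal/mol and a pair's difference by 0.2 kcal/mol (median sizes); in eight pairs out of ten the difference changes by 0.5 kcal/mol at most; for the 269 pairs that can be ranked in the gas phase, the ranking in the conductor-like model of toluene is the same in 262, reversed in none and too close to call in 7; this pair was itself counted.

Looking ahead to the next pair of this class, the difference in the conductor-like model of toluene can be put equal to the one in the gas phase, a rule that is off by 0.5 kcal/mol or less eight times out of ten; the ranking is kept in 262 of 269 ranked pairs; the 0.2 kcal/mol of a difference compares with 1.7 kcal/mol for a reaction energy on its own: at least double; the 0.5 kcal/mol reflects how the differences scatter, not how accurate the continuum model is.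

This pair's own difference changes by 0.1 kcal/mol between the two settings, within the rule's 0.5 kcal/mol; in the gas phase as in the conductor-like model of toluene, the lower reaction energy belongs to the 4-chlorophenyl member.

How often such an estimate holds was counted on some computed cases of the class; for further cases it may hold less often.

With the geometries unchanged, a better level, ωB97M-V/def2-TZVP, gives gas-phase reaction energies of +15.9 kcal/mol for the isobutyl member and +14.3 kcal/mol for the 4-chlorophenyl member.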